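Question: in `[CH:6]#[N+:5][NH-:4].C[C:3](C)=[CH:2]C#N>>C[C:3]1(C)[NH:4][N:5]=[CH:6][C@H:2]1C#N`, which atom's charge changes most toward positive on the way to the transition state, the terminal carbon of the three-atom dipole, its central nitrogen, or an alkene carbon?

Answer. The dipole `[CH:6]#[N+:5][NH-:4]` is a chain of carbon, nitrogen and nitrogen, drawn with a positive central nitrogen and a negative terminal nitrogen. The alkene `C[C:3](C)=[CH:2]C#N` bears two methyl groups at one end and a cyano group at the other. Two bonds form, C6-C2 and N4-C3, and the product `C[C:3]1(C)[NH:4][N:5]=[CH:6][C@H:2]1C#N` is a five-membered ring. In the calculation, where the path begins, the two partners lie side by side in one complex.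

In e, and in the order reactant end of the path, transition state, product end, the labelled atoms bear these IAO charges, at B3LYP-D3(BJ)/def2-SVP: C6 -0.27, -0.11, -0.06; N5 0.18, 0.09, -0.15; N4 -0.39, -0.36, -0.27; C2 -0.23, -0.23, -0.17; C3 0.11, 0.09, 0.15.

For the dipole's terminal carbon the computed answer is plain: the largest shift toward positive charge among the labelled atoms on the way to the transition state is C6's: 0.16 e. C6 is the carbon drawn with one hydrogen and a triple bond to the central nitrogen N5; in the product it is the ring carbon next to the carbon with the cyano group. The larger part of the shift in charge on the labelled atoms takes place after the transition state.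

Bond by bond, the Wiberg order (IAO basis, at B3LYP-D3(BJ)/def2-SVP) at the reactant end of the path, the transition state, the product end: C6-C2 0.00, 0.24, 0.97; N4-C3 0.00, 0.26, 0.95; C6-N5 2.19, 2.17, 1.83; C2-C3 1.75, 1.51, 0.94; N5-N4 1.61, 1.44, 1.13.

A synchronicity of 1 would mean that the bonds that form or break (C6-C2 and N4-C3) have all gone through the same share of their change in bond order at the transition state; it is 0.96, and the bonds that only change their order are not counted in it. In the mode that belongs to the single imaginary frequency of 412i cm-1 at the transition state, C6-C2 has the largest share of the stretching of the two forming bonds: 58%. C6-C2 joins the dipole's carbon end to the alkene carbon that holds the cyano group. Added up over the changing bonds that end at one atom, the Wiberg orders at the reactant end of the path, at the transition state and at the product end come to: C6 (C6-C2 and C6-N5): 2.19, 2.41, 2.80, at the transition state neither lowest nor highest by as much as 0.10.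

For the closure of the ring at C6-C2 and N4-C3 the calculation gives a barrier in electronic energy above the separated molecules at ωB97M-V/def2-TZVP//B3LYP-D3(BJ)/def2-SVP in the gas phase that comes to 8.3 kcal/mol.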